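`[H]/N=C/[C:3](=O)[CH2:4][CH:5](C)C`

The bonds to be made and broken, C3-H5, C5-H5, C4-C3 and C5-C4, are those of the named atoms in the reaction `[H]/N=C/[C:3](=O)[CH2:4][CH:5](C)C>>C[C:5](C)=[CH2:4].[H]/N=C/[CH:3]=O`. A carbon-hydrogen bond forms, a carbon-carbon bond breaks, a carbon-hydrogen bond breaks and a carbon-carbon single bond becomes a double bond: this step and the other members of its class, steps that start from one molecule, taken from two public data sets and computed anew, share this pattern of bonds. Membership goes by the changing bonds and by which of them share an atom, not by what else the molecule bears; the largest member has 10 non-hydrogen atoms.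

The reactant is a single open-chain ketone, and no atom in it bears a formal charge. Its carbonyl carbon C3 is bonded to the oxygen, to the methylene carbon C4, and to the carbon of an imine group that has a hydrogen on its nitrogen. C4 carries two hydrogens and links C3 to C5. C5 is a methine carbon: it bears two methyl groups and H5, its only hydrogen. H5 therefore stands three bonds from C3, along the chain through C4 and C5. In this step H5 passes from C5 to C3, so the C5-H5 bond breaks and the C3-H5 bond forms. The C4-C3 bond breaks in the same step, which divides the one molecule into two. At the saddle point, C3, C4, C5 and H5 form a ring of four atoms. One product is isobutene, in which C5-C4 has risen to a double bond, with C4 as a methylene end. The other is an imine aldehyde, in which C3 now bears the former H5.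

On geometries from B3LYP-D3(BJ)/def2-SVP throughout: electronic energies in the gas phase, with barriers from the minimum at the reactant end of the path. This step's barrier reads 69.3 kcal/mol at B3LYP-D3(BJ)/def2-SVP and 71.4 kcal/mol at ωB97M-V/def2-TZVP, a move by +2.1 kcal/mol. The class's own record, 309 steps computed alike: a median move of +2.7 kcal/mol, eight of ten from +0.1 kcal/mol to +5.4 kcal/mol: this step lies inside that span. With the median of the class added, the barrier at B3LYP-D3(BJ)/def2-SVP met the one at ωB97M-V/def2-TZVP within 2.7 kcal/mol in eight of ten or more of the counted steps; the same sum and allowance serve for a next step computed alike. This step itself: 69.3 kcal/mol at B3LYP-D3(BJ)/def2-SVP against 71.4 kcal/mol at ωB97M-V/def2-TZVP, 2.1 kcal/mol apart; with the median added 72.0 kcal/mol, 0.6 kcal/mol apart: within the allowance. The 309 steps counted include this step.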